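Two bonds have to be made in `[CH:4]#[N+:1][NH-:2].CC(=O)N[CH:6]=[CH2:5]>>CC(=O)N[C@H:6]1[CH:4]=[N:1][NH:2][CH2:5]1`, C4-C6 and N2-C5, and no bond has to be broken outright. As drawn, from left to right, this step is a 1,3-dipolar cycloaddition of a nitrile imine to an alkene. One reactant, `[CH:4]#[N+:1][NH-:2]`, is a chain of three heavy atoms with hydrogen as its only substituent. C4 bears one hydrogen and is triple-bonded to N1, the central atom, which carries a formal positive charge. N1 is singly bonded to N2, which carries a formal negative charge and one hydrogen. The other reactant, `[CH2:5]=[CH:6]NC(C)=O`, has its double bond between C6 and C5. C5 is a methylene end with two hydrogens. C6 bears one hydrogen and the nitrogen of an acetamido group, and that nitrogen bears a hydrogen and an acetyl group. The substituent stands on C6 alone, so the two alkene carbons differ as drawn, and the pairing of the ends is specific: C4 of the chain bonds to the substituted carbon C6, and N2 bonds to the methylene end C5. C4-N1 drops to a double bond, and C6-C5 drops to a single bond. No hydrogen changes its atom, and the acetamido group keeps all its bonds. In the product, `CC(=O)N[C@H:6]1[CH:4]=[N:1][NH:2][CH2:5]1`, the two new bonds close a five-membered ring of C4, N1, N2, C5 and C6. The formal charges are gone, the ring holds a carbon-nitrogen double bond, and C6 is now a stereocentre carrying the acetamido group. Gas phase, electronic energies, barriers from the separated molecules; the geometries come from B3LYP-D3(BJ)/def2-SVP. This step's barrier reads 7.1 kcal/mol at B3LYP-D3(BJ)/def2-SVP and 9.5 kcal/mol at ωB97M-V/def2-TZVP, a move by +2.4 kcal/mol. The class's own record, 173 steps computed alike: a median move of +3.7 kcal/mol, eight of ten from +3.0 kcal/mol to +5.3 kcal/mol: this step lies under the lower end of that span. A next step of this class computed alike: its barrier at B3LYP-D3(BJ)/def2-SVP plus the class's median, give or take 1.6 kcal/mol, is what to expect at ωB97M-V/def2-TZVP: it held in eight of ten or more of these steps. On this step itself 7.1 kcal/mol with the median added gives 10.8 kcal/mol, 1.3 kcal/mol from the 9.5 kcal/mol at ωB97M-V/def2-TZVP: within that allowance.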